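Note to self, reading the groups around the reacting atoms straight off the drawing: `C[C:6]1=[C:9](C2CC2)[C@@H:8]2CC[C@H:1]1[C:4]2=[O:3]>>C[C:6]1=[CH:1]CC[CH:8]=[C:9]1C1CC1.[C-:4]#[O+:3]`. As drawn, from left to right, this step is a cheletropic loss of carbon monoxide from a cyclic ketone to a diene. The reactant `C[C:6]1=[C:9](C2CC2)[C@@H:8]2CC[C@H:1]1[C:4]2=[O:3]` is a bicyclic ketone. Its carbonyl carbon C4 carries O3 and links C1 and C8, and each of these two carbons has one hydrogen. Next to C1 stands C6, which bears a methyl group. Next to C8 stands C9, which bears a cyclopropyl group. C6 and C9 are joined by a double bond, and a chain of two methylene groups is the other link between C1 and C8. On the right stand the diene `C[C:6]1=[CH:1]CC[CH:8]=[C:9]1C1CC1`, a six-membered ring, and carbon monoxide `[C-:4]#[O+:3]`. C8-C4 breaks and C1-C4 breaks. C4-O3 rises to a triple bond, drawn with a formal negative charge on C4 and a formal positive charge on O3. In the ring, C8-C9 rises to a double bond, C6-C1 rises to a double bond, and C9-C6 drops to a single bond. No structure was relaxed in a solvent model: each such model acts on the gas-phase geometries as they are; the zero of every barrier is the reactant at its lowest located minimum; the level is B3LYP-D3(BJ)/def2-SVP throughout, and the kind of energy is electronic. This step has a barrier of 37.0 kcal/mol in the gas phase and one of 38.3 kcal/mol in a conductor-like polarizable continuum model of toluene; the shift with the change of medium is +1.3 kcal/mol. Taking the 453 counted steps of the class together, the shifts centre on a median of +1.1 kcal/mol, with eight of ten inside +0.6 kcal/mol to +1.4 kcal/mol; this step, itself counted, lies within that span. Where a further step of this class comes in, the barrier in the conductor-like model of toluene is estimated as the one in the gas phase plus 1.1 kcal/mol, plus or minus 0.5 kcal/mol (so far does the span reach from its median); such a margin leaves the continuum model's own error aside. This step's barrier by the rule is 37.0 kcal/mol plus 1.1 kcal/mol, which is 38.1 kcal/mol; in the conductor-like model of toluene the calculation finds 38.3 kcal/mol; the gap, 0.2 kcal/mol, lies inside the margin; without the 1.1 kcal/mol of the rule the gap is 1.3 kcal/mol.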